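`CC(C)/[CH:2]=[S+:6]/[O-:1].C[C:9]#[C:4]Br>>CC(C)[C@@H:2]1[S:6][O:1][C:4](Br)=[C:9]1C`

`Clc1ccc(/[CH:2]=[S+:6]/[O-:1])cc1.C[C:9]#[C:4]Br>>C[C:9]1=[C:4](Br)[O:1][S:6][C@@H:2]1c1ccc(Cl)cc1`

Taken from left to right as drawn, the one reaction is a 1,3-dipolar cycloaddition of a sulfine (a thiocarbonyl oxide) to an alkyne and so is the other.

One group is all that changes between the two structures: C2 bears an isopropyl group in the isopropyl member and a 4-chlorophenyl group in the 4-chlorophenyl member. On the left-hand side of each reaction stand two molecules. One is a sulfine: C2 carries one hydrogen and is double-bonded to S6, and S6 carries O1, with a formal plus charge on S6 and a formal minus charge on O1. The other is a bromoalkyne, with C9 and C4 joined by a triple bond, a methyl group on C9 and bromine on C4. On the right-hand side of each stands one neutral molecule, a five-membered ring of C2, S6, O1, C4 and C9. Two new bonds close that ring: C2-C9 forms, and O1-C4 forms. Of the bonds already there, C2-S6 drops to a single bond, and C9-C4 becomes a double bond. The formal charges are gone, and no bond breaks in either drawing. The changed group is attached to an atom whose bonds change: the sulfine carbon on the left, a ring carbon on the right. Its chlorine stands further off, on the far side of the benzene ring from C2.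

For both members the reaction energy is taken between the separate, relaxed molecules of the two sides, right-hand side less left-hand side; lower means further towards the negative; at 1.0 kcal/mol or less apart, two reaction energies are too close to call; neither the level nor the medium changes: each number is a reaction energy at B3LYP-D3(BJ)/def2-SVP in the gas phase; the structures of reactants and products were optimised once, at B3LYP-D3(BJ)/def2-SVP, and their harmonic frequencies come from that level too; in the free energies the temperature is 298.15 K and each molecule is an ideal gas at 1 atm; both reactions join two molecules into one; the entropy lost with the free motion of two molecules enters only the free energy, with a plus sign.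

In electronic energy the isopropyl member shows a reaction energy of -67.7 kcal/mol, the 4-chlorophenyl member one of -63.6 kcal/mol: the isopropyl member is lower in reaction energy by 4.1 kcal/mol.

In free energy the reaction energy of the isopropyl member is -50.9 kcal/mol and that of the 4-chlorophenyl member -47.7 kcal/mol; the two differ by 3.2 kcal/mol, with the isopropyl member the lower.

Run the 4-chlorophenyl member's reaction forwards and the isopropyl member's backwards, on paper: the energy of that exchange is the 4-chlorophenyl member's reaction energy less the isopropyl member's.

From electronic energy to free energy, +16.8 kcal/mol is the shift of the isopropyl member's reaction energy and +15.9 kcal/mol that of the 4-chlorophenyl member's; the difference reads +4.1 kcal/mol in electronic energy and +3.2 kcal/mol in free energy and so changes by 0.9 kcal/mol.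

Within the class (566 counted pairs from 461 reactions), 0.6 kcal/mol is the median size of a difference's change, 17.2 kcal/mol that of a reaction energy's shift; in eight pairs out of ten the change is 1.0 kcal/mol or less; 435 pairs can be ranked in electronic energy, and in free energy the ranking is unchanged in 403, reversed in none and lost, as too close, in 32; this pair is part of that count.

Given a further pair from this class, carry the difference in electronic energy over unchanged; eight times out of ten the difference in free energy lies within 1.0 kcal/mol of that; the lower member stays the lower in 403 of 435 pairs that can be ranked; the 0.6 kcal/mol of a difference compares with 17.2 kcal/mol for a reaction energy on its own: at least double; agreement between the two settings is counted; the accuracy of the harmonic treatment is a separate matter.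

For this pair the rule is off by 0.9 kcal/mol, a miss within the 1.0 kcal/mol that covers eight pairs in ten; the ranking is the same both times: the isopropyl member lies lower in electronic energy and in free energy.

How often such an estimate holds was counted on some computed cases of the class; for further cases it may hold less often.

A basis as small as def2-SVP describes oxidised sulfur poorly. B3LYP-D3(BJ)/def2-SVP puts the electronic reaction energies too low: on the same geometries ωB97M-V/def2-TZVP gives -55.9 kcal/mol for the isopropyl member and -55.2 kcal/mol for the 4-chlorophenyl member. By those values the two reaction energies are too close to rank. In free energy, by the same corrections as above, they become -39.1 kcal/mol for the isopropyl member and -39.3 kcal/mol for the 4-chlorophenyl member, so there the two reaction energies are too close to rank.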